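The forecaster could see the structures of this step, the bonds that change, the level, the medium and what was asked. It could see no number of the calculation. The step as drawn is `C[N+:5](C)([CH2:2][CH3:6])[CH-:1][c:3]1ccncc1>>[CH2:6]=[CH2:2].C[N:5](C)[CH2:1][c:3]1ccncc1`.

As drawn, from left to right, this step is an alpha',beta elimination of a free ammonium ylide over five centres, the ylide carbon taking the beta hydrogen, giving an alkene and a tertiary amine.

What does the drawing hold? On the left, N5 carries a formal positive charge and four carbon groups: two methyl groups, the ethyl group through C2, and C1. C1 carries the formal negative charge and is joined through C3 to a pyridine ring. H6 is bonded to C6, the far carbon of the ethyl group. On the right, H6-C1 forms, H6-C6 breaks and C2-N5 breaks, while C6-C2 rises to a double bond. N5 ends as a neutral amine nitrogen.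

What would someone with only these structures expect? The forecaster reasoned that C1 would act as an internal base and pull H6 off C6. It reasoned that the ring on C1 would spread the negative charge and make C1 a weaker base, which would raise the barrier. The forecaster assumed that the hydrogens on C6 were unactivated. It thought the neutral amine leaving group and the developing double bond should help C2-N5 stretch. The forecaster expected a central transition state, with H6-C6 lengthened but unbroken. The forecaster guessed a figure for the barrier and for each of these two lengths.

How high is the climb? Unless something else is named, an energy here is an electronic energy at ωB97M-V/def2-TZVP on geometries from B3LYP-D3(BJ)/def2-SVP in the gas phase, and a barrier is counted from the reactant at its lowest located minimum. The optimised transition state has a single imaginary frequency of 471i cm-1. The calculation gives a 21.8 kcal/mol barrier in electronic energy above the reactant at its lowest located minimum at ωB97M-V/def2-TZVP//B3LYP-D3(BJ)/def2-SVP in the gas phase. The blind forecast of 27.0 kcal/mol for the barrier in electronic energy above the reactant at its lowest located minimum at ωB97M-V/def2-TZVP//B3LYP-D3(BJ)/def2-SVP in the gas phase was 5.2 kcal/mol too high.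

And the balance of the step as a whole? Between the two sides lies a -23.3 kcal/mol reaction energy in electronic energy between the separate, relaxed molecules of the two sides at ωB97M-V/def2-TZVP//B3LYP-D3(BJ)/def2-SVP in the gas phase.

How does the bond that gives up the hydrogen look at the top? The reactant has H6-C6 measuring 1.10 Å at the reactant end of the path, and the saddle point has H6-C6 measuring 1.24 Å at the transition state. The forecast of 1.35 Å for H6-C6 was 0.11 Å too long.

What of the bond to nitrogen? The reactant has C2-N5 measuring 1.54 Å at the reactant end of the path, and the saddle point has C2-N5 measuring 2.25 Å at the transition state. The forecast of 2.05 Å for C2-N5 was 0.20 Å too short.

Where does the hydrogen stand relative to its new partner? The computed structure has H6-C1 measuring 1.63 Å, and the far end of the path has H6-C1 measuring 1.10 Å at the product end of the path. In the saddle point itself, H6-C1 at the transition state, 1.63 Å, is longer than H6-C6, 1.24 Å.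

Which atoms carry the motion across the top? Of the stretching of the three forming and breaking bonds in the imaginary mode, H6-C1 makes up 70%. Of the stretching of the three forming and breaking bonds in the imaginary mode, H6-C6 makes up 25%. Of the stretching of the three forming and breaking bonds in the imaginary mode, C2-N5 makes up 5%.

Charges are IAO charges and bond orders are Wiberg bond orders in the IAO basis, at B3LYP-D3(BJ)/def2-SVP. What do the bonds look like in these terms? The saddle point has H6-C1 with a bond order of 0.28 at the transition state, H6-C6 with a bond order of 0.64 and C2-N5 with a bond order of 0.31. The ethyl carbons show C6-C2 with a bond order of 1.33, and the link from C1 into the ring shows C1-C3 with a bond order of 1.15.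

How does the charge sit on the two atoms that began with formal charges? The calculation has C1 with a charge of -0.38 e at the reactant end of the path and C1 with a charge of -0.18 e at the transition state. For the nitrogen it has N5 with a charge of 0.09 e at the reactant end of the path and N5 with a charge of -0.07 e at the transition state.

In what sequence do the bonds change? Along the path the bonds change in one stage. Along the path C2-N5 changes before H6-C1, while along the path H6-C6 and H6-C1 change together. In numbers, H6-C1 stands at 29% of its change in bond order at the transition state, H6-C6 stands at 33% of its change in bond order, and C2-N5 stands at 66% of its change in bond order.

Where on the path does the saddle point stand? The three forming and breaking bonds have made 43% of their change in bond order on average. The blind forecast that the transition state would be central holds: the transition state is central.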